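`CO[C:9]1=[C:1](OC)[C@H:5]2CC[C@@H:8]1[C:4]2=[O:6]>>CO[C:9]1=[CH:8]CC[CH:5]=[C:1]1OC.[C-:4]#[O+:6]`

`CO[C:9]1=[C:1](C=O)[C@H:5]2CC[C@@H:8]1[C:4]2=[O:6]>>CO[C:9]1=[CH:8]CC[CH:5]=[C:1]1C=O.[C-:4]#[O+:6]`

The pair shown is made of two reactions of a single class: each time, from left to right as drawn, a cheletropic loss of carbon monoxide from a cyclic ketone to a diene.

The methoxy member and the formyl member share one frame. Each left-hand side is a single bicyclic ketone: the carbonyl carbon C4 bridges C5 and C8, which belong to a six-membered ring with the double bond C9-C1 and a methoxy group on C9. Each right-hand side is two molecules, carbon monoxide and a six-membered ring with two double bonds. The bonds C5-C4 and C8-C4 are gone from the right-hand side, and C4-O6, double on the left, is triple on the right. The ring on the right has two double bonds that the left-hand side lacks, C5-C1 and C9-C8, and C1-C9, double on the left, is single on the right. The one group that is changed stands on C1: a methoxy group in the methoxy member, a formyl group in the formyl member. On the left-hand side, this group stands directly on an atom whose bonds change, C1, one end of the double bond C9-C1 and a neighbour of C5. On the right-hand side, it stands on the same atom, now an end of the double bond C5-C1.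

The four numbers rest on the structures optimised at B3LYP-D3(BJ)/def2-SVP; what is compared throughout is the electronic reaction energy in the gas phase; lower means further towards the negative; at 1.0 kcal/mol or less apart, two reaction energies are too close to call; a reaction energy is, for both members, the difference between the separate, relaxed molecules of the two sides, left-hand side subtracted from right-hand side. The methoxy member has a reaction energy of -0.1 kcal/mol at M06-2X/def2-TZVP, the formyl member one of 4.8 kcal/mol; the two differ by 4.9 kcal/mol, with the methoxy member the lower. The reaction energies at ωB97M-V/def2-TZVP are 2.7 kcal/mol (the methoxy member) and 7.5 kcal/mol (the formyl member); the two differ by 4.8 kcal/mol, with the methoxy member the lower. On paper, the formyl member's reaction forwards and the methoxy member's backwards add up to an exchange, whose energy is the formyl member's reaction energy less the methoxy member's. As the level changes, the methoxy member's reaction energy shifts by +2.8 kcal/mol, the formyl member's by +2.7 kcal/mol; the difference was +4.9 kcal/mol and becomes +4.8 kcal/mol: a change of 0.1 kcal/mol. From 264 reactions of this class 320 pairs were formed and counted: the median shift of a reaction energy is 1.8 kcal/mol in size, the median change of a difference 0.3 kcal/mol; eight in ten differences change by 0.5 kcal/mol or less; 173 pairs can be ranked at M06-2X/def2-TZVP, and at ωB97M-V/def2-TZVP the ranking is unchanged in 154, reversed in none and lost, as too close, in 19; the pairs counted for the class include this pair. In the case of one more pair from this class, no correction is applied: the difference at M06-2X/def2-TZVP is taken over at ωB97M-V/def2-TZVP, and eight times out of ten that misses by 0.5 kcal/mol or less; the lower member stays the lower in 154 of 173 pairs that can be ranked; a difference changes by 0.3 kcal/mol in the median, a reaction energy on its own shifts by 1.8 kcal/mol: at least twice as much; the accuracy of either level is not what these counts test. This pair: a change of 0.1 kcal/mol in the difference, within the 0.5 kcal/mol that covers eight pairs in ten; and the methoxy member keeps the lower reaction energy from M06-2X/def2-TZVP to ωB97M-V/def2-TZVP.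

How often such an estimate holds was counted on some computed cases of the class; for further cases it may hold less often.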